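Which bonds form and break in each of the two reactions below, and what does the calculation give for each of them?

The first reaction is `[H]/N=[CH:11]\[O:2]CO.[CH2:9]=[CH2:10]>>[H]/N=[CH:11]\[CH2:9][CH2:10][O:2]CO`, and the second reaction is `CN(C(N)=O)[CH:5]=[O:8].[H][H]>>CN(C(N)=O)[CH2:5][OH:8]`.

Start with the first reaction, where two bonds form and one breaks. C9-C11 forms, C10-O2 forms, and C11-O2 breaks. The double bond of ethene is touched too: C10-C9 drops to a single bond. The second reaction has the same count, two bonds that form and one that breaks. Here C5-Ha forms, O8-Hb forms, and Hb-Ha breaks, while C5-O8 drops to a single bond.

Now the molecules behind those bonds. The partner of ethene is a small open chain. It starts at a nitrogen that bears one hydrogen atom, and that nitrogen is joined by a double bond to C11. C11 bears one hydrogen atom of its own and is joined through O2 to a methylene carbon, and that carbon carries a hydroxyl group. Ethene brings C9 and C10, two methylene ends joined by a double bond, and it has no other group. In the product C11 is attached to C9, C9 to C10, and C10 to O2. The two carbons of ethene have thus been slipped into the link between C11 and O2. C11 swaps O2 for C9 and keeps its double bond to nitrogen. O2 swaps C11 for C10 and keeps its bond to the methylene carbon. The hydroxyl group at the other end stands unchanged in the drawing. What is there at the end that was not there at the start is a chain of two methylene groups between C11 and O2. At the transition state the reacting atoms form a ring of four atoms: C11, O2, C10 and C9.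

The second reaction starts from a central nitrogen that carries three groups: a methyl group, a formyl group, and a carbonyl group that ends in an amino group. The formyl group is the one that reacts. Its carbon is C5, which bears one hydrogen atom, and its oxygen is O8, joined to C5 by a double bond. The other partner is molecular hydrogen, Hb joined to Ha and to nothing else. In the product C5 carries Ha beside the hydrogen atom it already had, and O8 carries Hb. The formyl group has thus become a hydroxymethyl group on the central nitrogen. The methyl group and the carbonyl group with its amino group stand unchanged in the drawing. At the transition state the reacting atoms form a ring of four atoms: C5, O8, Hb and Ha.

The two drawings share a plan. In each, a single bond breaks, and its two atoms end on the two ends of a former double bond. The details part ways from there. The double bond that reacts joins two carbon atoms in the first reaction, and carbon to oxygen in the second reaction. The single bond that breaks joins carbon to oxygen in the first reaction, and hydrogen to hydrogen in the second reaction. The ring at the transition state contains four heavy atoms in the first reaction, and two heavy atoms with two hydrogen atoms in the second reaction.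

Put side by side, one or more of the bonds that form or break in the second reaction end at a hydrogen atom, in the first reaction none does; both start from two molecules and end as one; the two are paired because their electronic barriers lie within 5.0 kcal/mol, their heavy atoms within three, they share no molecule and are not of one class.

In the drawing of the second reaction, Ha ends on C5 and Hb ends on O8.

All barriers here stand at ωB97M-V/def2-TZVP on geometries from B3LYP-D3(BJ)/def2-SVP in the gas phase; each barrier is counted from the separated molecules. Zero-point and thermal terms come from a frequency calculation at B3LYP-D3(BJ)/def2-SVP, at 298.15 K.

The first reaction's barrier in kcal/mol: electronic energy 67.0; with zero-point energy 66.9; enthalpy 66.3; free energy (harmonic, 1 atm) 76.9; free energy (low modes after Grimme, 1 M) 75.5.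

The barrier of the second reaction, kind by kind, in kcal/mol: 71.0 (electronic energy), 72.3 (with zero-point energy), 70.8 (enthalpy), 78.7 (free energy, harmonic, 1 atm), 76.9 (free energy, low modes after Grimme, 1 M).

From 1 atm to 1 M both free-energy barriers fall by 1.9 kcal/mol at 298.15 K (RT ln 24.46): in each reaction two molecules become one saddle point. What is left of the last step once the standard state is set aside, about +0.5 in the first reaction and about +0.2 kcal/mol in the second, is the low modes' treatment after Grimme.

The second reaction's barrier is the higher in both: by 4.0 kcal/mol in electronic energy and by 1.4 kcal/mol in free energy (low modes after Grimme, 1 M), a gap narrower by 2.6 kcal/mol. Step by step, the first reaction's barrier less the second's changes by -1.4 with zero-point energy, by +0.9 on the way to enthalpy, by +2.7 on the way to free energy and by +0.4 kcal/mol in the last step; a plus raises the first reaction's barrier against the second's. The largest of the four parts is that of the step to free energy; in 42 of every 100 pairs of this kind (a hydrogen at the changing bonds in one reaction alone; both from two molecules to one) chosen as this one is, computed alike, in which one step leads at all, the same step leads; what the step to free energy gives, zero-point energy takes back in part. From enthalpy to free energy (harmonic, 1 atm) the first reaction's barrier shifts by +10.6 and the second reaction's by +7.9 kcal/mol; 2.7 kcal/mol lies between the two steps, and the higher one is the first reaction's. The first reaction's step from enthalpy to free energy (harmonic, 1 atm), +10.6 kcal/mol, by its parts: +10.4 from translation, +4.0 from rotation, -3.8 kcal/mol from vibrations. Of the second reaction's step of +7.9 kcal/mol from enthalpy to free energy (harmonic, 1 atm), translation gives +8.4, rotation +0.9, the vibrations -1.4 kcal/mol. From the motion of whole molecules (translation and rotation) come 5.1 kcal/mol between the two steps, and 2.4 kcal/mol of that is taken back by the vibrations; the larger of the two differences comes from the motion of whole molecules in 82 of 100 pairs of this kind in which this step leads. In this pair the two zero-point steps stand the other way round; in 67 of 100 pairs of this kind the zero-point step is the lower where a hydrogen is among the atoms whose bonds form or break; this share is counted over all pairs of the kind, and asks only which zero-point step is the lower.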